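`C[CH2:6]C.C/C([O-])=[N:2]/[NH+:8]=[CH2:7]`

Start with the bonds, class. C6-C7 forms, N2-H6 forms, and C6-H6 breaks. That is the whole ledger of made and broken bonds as drawn.

Who brings what? Propane, `C[CH2:6]C`, carries C6, its middle carbon, and the hydrogen H6 attached to it. The other molecule, `C/C([O-])=[N:2]/[NH+:8]=[CH2:7]`, carries the methylene carbon C7, doubly bonded to the positively charged N8, which is in turn joined to N2; the negative charge is drawn on the oxygen. Look at the product, `CC(=O)[NH:2][NH:8][CH2:7][CH:6](C)C`. C6 now sits on C7, the former H6 now sits on N2, and the formal charges are gone. You can also read from the drawings that C7-N8 drops to a single bond, as does the bond from N2 to the oxygen-bearing carbon, while that carbon's bond to oxygen rises to a double bond. The whole change is written as `C[CH2:6]C.C/C([O-])=[N:2]/[NH+:8]=[CH2:7]>>CC(=O)[NH:2][NH:8][CH2:7][CH:6](C)C`.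

Where were the structures found? The saddle point and the minima on both sides of it were optimised at B3LYP-D3(BJ)/def2-SVP in the gas phase, and the other levels are single points on those structures.

Two questions are open for you. How high is the barrier for pulling H6 off a plain alkane carbon while C6 bonds to C7? And how far does the number differ from one level to another?

Before any energy, one convention: unless something else is named, an energy here is an electronic energy at B3LYP-D3(BJ)/def2-SVP in the gas phase, and a barrier is counted from the separated molecules.

Now the heights. For this saddle point, on the geometries optimised at B3LYP-D3(BJ)/def2-SVP, the saddle point's and those of the minima on both sides, the barrier in electronic energy above the separated molecules in the gas phase comes to 44.4 kcal/mol at B3LYP-D3(BJ)/def2-SVP, 48.6 kcal/mol at M06-2X/def2-TZVP and 48.2 kcal/mol at ωB97M-V/def2-TZVP.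

What does that make the differences against the geometry's own level? Take the levels in the same order. In electronic energy in the gas phase, the change from B3LYP-D3(BJ)/def2-SVP to M06-2X/def2-TZVP//B3LYP-D3(BJ)/def2-SVP raises the barrier, counted from the separated molecules, by 4.2 kcal/mol. Then the remaining level: in electronic energy in the gas phase, the change from B3LYP-D3(BJ)/def2-SVP to ωB97M-V/def2-TZVP//B3LYP-D3(BJ)/def2-SVP raises the barrier, counted from the separated molecules, by 3.8 kcal/mol.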